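Look with me at what the forecaster had on its desk. It could see the structures, the bonds that change, the level and the medium, and it could see no number of the calculation. You are in the same seat now, so read the drawing with me. Here is the step: `CC(C)C/[C:2]([CH3:1])=[CH:8]/[CH:9]=[O:3]>>CC(C)C[C:2](=[CH2:1])/[CH:8]=[CH:9]\[OH:3]`.

As drawn, from left to right, this step is a [1,5] sigmatropic shift of hydrogen from a methyl group, cis to the carbonyl group, to the oxygen of an enone or enal, giving a dienol.

What can you read off the drawing? On the left, C1 is a methyl carbon bonded to C2, and it carries H1. C2 also carries the isobutyl group and is double-bonded to C8. C8 is joined to C9, and C9 is double-bonded to O3, which puts a carbonyl group at the end of the chain. On the right, the former H1 sits on O3 and C1 is a methylene end.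

Which bonds have to change? H1-C1 breaks and H1-O3 forms. In the same step C1-C2 rises to a double bond, C2-C8 drops to a single bond, C8-C9 rises to a double bond and C9-O3 drops to a single bond.

Now think as the forecaster did. The forecaster reasoned that one hydrogen would travel from C1 to O3 with the electrons shifting around the loop of atoms. The forecaster judged that the dienol would lie above the carbonyl compound in energy. It expected the barrier to carry a penalty for that enol formation. It also expected a further penalty for bringing the oxygen round to the methyl group. The forecaster concluded with one figure for the barrier that should include both penalties.

And the transition state? An endothermic step should push it toward the product. The forecaster thought that a bridging hydrogen would still be shared fairly evenly between carbon and oxygen. It expected a central transition state. It expected the hydrogen to sit moderately closer to oxygen than to carbon. The forecaster guessed one length for each of these two bonds.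

Now turn to the calculation. It locates the saddle point with a single imaginary frequency of 1754i cm-1.

Take the bond that must break. The computed path starts from H1-C1 at 1.10 Å at the reactant end of the path. Next comes H1-C1 at 1.41 Å at the transition state, and the forecast of 1.40 Å for H1-C1 is 0.01 Å shorter than the calculated value and counts as a hit.

Now the oxygen side. The destination there is H1-O3 at 0.97 Å at the product end of the path. On the way there stands H1-O3 at 1.24 Å at the transition state. The forecast of 1.25 Å for H1-O3 is 0.01 Å longer than the calculated value and counts as a hit.

What do the bond orders say? The charges are IAO charges and the bond orders are of Wiberg's kind, in the IAO basis, at B3LYP-D3(BJ)/def2-SVP. The two bonds to H1 come out with an H1-O3 bond order of 0.43 at the transition state and an H1-C1 bond order of 0.43. How far along the road is that? H1-O3 has covered 51% of the way to its product bond order, and H1-C1 has covered 56% of the way to its product bond order. The two forming and breaking bonds have made 54% of their change in bond order on average. On the shape of this saddle point, the blind forecast that the transition state would be central holds: this is a central transition state. At the transition state, H1-C1 and H1-O3 are about equally far along.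

What of the motion itself? H1-O3 makes up 53% of the stretching of the two forming and breaking bonds in the imaginary mode, and H1-C1 makes up 47% of the stretching of the two forming and breaking bonds in the imaginary mode.

What about the chain between the two ends? The calculation has a C1-C2 bond order of 1.37 at the transition state beside a C2-C8 bond order of 1.36. Then come a C8-C9 bond order of 1.41 and a C9-O3 bond order of 1.43. Along the path the bonds change in one stage.

And the charges? Set H1 with a charge of 0.17 e at the reactant end of the path beside H1 with a charge of 0.27 e at the transition state. For the carbon that the hydrogen leaves, the pair is C1 with a charge of -0.40 e at the reactant end of the path and C1 with a charge of -0.46 e at the transition state. For the oxygen that receives it, the pair is O3 with a charge of -0.40 e at the reactant end of the path and O3 with a charge of -0.42 e at the transition state.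

Now the energies. Barriers are counted from the minimum at the reactant end of the path; unless something else is named they are given in electronic energy, in the gas phase, at ωB97M-V/def2-TZVP//B3LYP-D3(BJ)/def2-SVP. Between the two ends of the step the calculation puts a 10.5 kcal/mol reaction energy in electronic energy between the minima at the two ends of the path at ωB97M-V/def2-TZVP//B3LYP-D3(BJ)/def2-SVP in the gas phase. The climb itself comes out as a barrier of 29.6 kcal/mol in electronic energy above the minimum at the reactant end of the path at ωB97M-V/def2-TZVP//B3LYP-D3(BJ)/def2-SVP in the gas phase. The blind forecast of 38.0 kcal/mol for the barrier in electronic energy above the minimum at the reactant end of the path at ωB97M-V/def2-TZVP//B3LYP-D3(BJ)/def2-SVP in the gas phase lies 8.4 kcal/mol over the calculated value.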